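In the step `ClC(Cl)(Cl)[C:2]([O:5][C@H:7](c1cccnc1)[CH:8]=[CH2:4])=[NH:6]>>ClC(Cl)(Cl)[C:2](=[O:5])[NH:6][CH2:4]/[CH:8]=[CH:7]/c1cccnc1`, N6-C4 forms and O5-C7 breaks. As drawn, from left to right, this step is a [3,3]-sigmatropic rearrangement of an allylic imidate to an amide (the Overman type). The reactant, `[CH2:4]=[CH:8][C@H:7]([O:5][C:2](=[NH:6])C(Cl)(Cl)Cl)c1cccnc1`, is a trichloroacetimidate. Its C2 carries a trichloromethyl group, a double bond to N6 and a single bond to O5, and N6 bears one hydrogen. O5 links C2 to C7, a stereocentre drawn with a defined configuration. Besides O5, C7 carries one hydrogen, a pyridine ring and a vinyl group made up of C8 and C4, with C4 as its methylene end. The pyridine ring is joined through a carbon meta to its ring nitrogen. The product, `[O:5]=[C:2]([NH:6][CH2:4]/[CH:8]=[CH:7]/c1cccnc1)C(Cl)(Cl)Cl`, is a trichloroacetamide. The new N6-C4 bond ties the nitrogen to the methylene end of the former vinyl group, and O5-C7 is lost, which leaves O5 bonded to C2 alone. C2-O5 rises to a double bond, giving the carbonyl group of the amide, and N6-C2 drops to a single bond. C7-C8 rises to a double bond and C8-C4 drops to a single bond. C4 in the product is a methylene group between N6 and C8. C7 is an alkene carbon bearing one hydrogen and the pyridine ring, and it is no longer a stereocentre. The new double bond is drawn trans, with the pyridine ring on C7 and C4 on C8 at opposite sides. The geometries come from B3LYP-D3(BJ)/def2-SVP and stay the same at both levels; a reaction energy is the difference between the reactant and the product, each at its lowest located minimum; the energies are electronic, in the gas phase. This step's reaction energy is -24.2 kcal/mol at B3LYP-D3(BJ)/def2-SVP and -22.6 kcal/mol at B3LYP-D3(BJ)/def2-TZVP, a shift of +1.6 kcal/mol. For this class (279 counted steps), shifts run from +0.6 kcal/mol to +2.5 kcal/mol in eight cases of ten, with a median of +1.6 kcal/mol; this step is among those counted and lies inside that span. With a further step of this class in hand, the class's rule gives its reaction energy at B3LYP-D3(BJ)/def2-TZVP as the one at B3LYP-D3(BJ)/def2-SVP plus 1.6 kcal/mol, with a margin of 1.0 kcal/mol, that span's farthest reach from its median; that margin is on the change of level alone. On this step -24.2 kcal/mol plus 1.6 kcal/mol gives -22.6 kcal/mol, which is the value computed at B3LYP-D3(BJ)/def2-TZVP to the tenth.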